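What can be read off the drawing before any number is asked for? The reactant `C[CH:1]1[CH2:5][O:6][CH:3]1N` is a ring of four atoms as drawn. C1 carries a methyl group and C3 carries an amino group. C5 is a plain methylene end, and O6 is the ring oxygen, joined to C5 and to C3. The products are `C/[CH:1]=[CH:3]/N` and `[CH2:5]=[O:6]`. To get from one side to the other, C1-C5 breaks and C3-O6 breaks, while C3-C1 rises to a double bond and C5-O6 rises to a double bond.

Which bond should go first? The forecaster reasoned that an even cleavage of both ring bonds would be disfavoured, so one bond should stretch well before the other. It reasoned that the lone pair of the amino nitrogen could feed into the stretching C3-O6 bond, and that C3 would take on iminium-like character while O6 would carry negative charge. The forecaster thought that C1-C5 would be the costlier bond to start with, since its only neighbouring group would offer less support. It therefore expected C3-O6 to change before C1-C5. The forecaster pictured the carbon-carbon cleavage as coming only beyond the saddle point, so the path should run in two stages. It judged that the transition state would be central. For the barrier, the forecaster assumed that the amino group would bring the cost below that of an unsubstituted ring, with no solvent that could help the charge separation.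

What has to be fixed before any of this can be tested? Two conventions. On the energy scale, energies are given in electronic energy at B3LYP-D3(BJ)/def2-SVP in the gas phase, unless something else is named, and a barrier is counted from the minimum at the reactant end of the path. On the bookkeeping of the bonds, the charges are IAO charges and the bond orders are of Wiberg's kind, in the IAO basis.

Where on the path is the top? In the calculation, the transition state lies at 42% of the stretch of the path in which the bonds change. On its position: the blind forecast that the transition state would be central holds: judged by how far the bond changes have come, the transition state is central.

How do the two ring bonds stand a little beyond that top? The things to look at are the two lengths and the two bond orders side by side: at 50% of the stretch of the path in which the bonds change the electronic energy at B3LYP-D3(BJ)/def2-SVP in the gas phase is 40.8 kcal/mol above the minimum at the reactant end of the path, with C1-C5 at 1.69 Å (bond order 0.68), C3-O6 at 2.42 Å (0.14). A sceptic wants the sequence stated over the whole path and not at a single point. The blind forecast that C3-O6 would change before C1-C5 along the path holds: along the path C1-C5 lags behind C3-O6.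

Is there a pause between the two cleavages? The forecast that the path would run in two stages does not hold: the path has a single stage.

What remains of the ring at the product end of the stretch? Again both bonds are to be looked at, and the energy with them: at 100% of the stretch of the path in which the bonds change the electronic energy at B3LYP-D3(BJ)/def2-SVP in the gas phase is 13.0 kcal/mol above the minimum at the reactant end of the path, with C1-C5 at 2.43 Å (bond order 0.13), C3-O6 at 2.86 Å (0.03).

How high is the climb? The path's own level yields a barrier of 43.8 kcal/mol in electronic energy above the minimum at the reactant end of the path at B3LYP-D3(BJ)/def2-SVP in the gas phase. A second functional on the same geometry returns a barrier of 46.5 kcal/mol in electronic energy above the minimum at the reactant end of the path at ωB97M-V/def2-TZVP//B3LYP-D3(BJ)/def2-SVP in the gas phase. As for the height, the blind forecast of 38.0 kcal/mol for the barrier in electronic energy above the minimum at the reactant end of the path at B3LYP-D3(BJ)/def2-SVP in the gas phase came out 5.8 kcal/mol too low.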